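`CN(C)c1ccc(cc1)/C=C1\SC(=O)N([CH2:2][C:7]([NH:4][c:6]2[n:5]nc(o2)-c2ccc(cc2)OC)=[O:1])C1=O`

On one side of the amide nitrogen N4 sits an oxadiazole, a five-membered ring bonded through C6 and carrying a methoxyphenyl group at its far carbon. On the other side stands the carbonyl carbon C7 with its oxygen O1, and behind it the methylene C2 leads to the ring nitrogen of a thiazolidinedione, which bears a dimethylaminobenzylidene group. N4 also holds H4. Here is the molecule: `CN(C)c1ccc(cc1)/C=C1\SC(=O)N([CH2:2][C:7]([NH:4][c:6]2[n:5]nc(o2)-c2ccc(cc2)OC)=[O:1])C1=O`. The moving part is C7-N4. No bond forms or breaks: this is a rotation around the bond from carbon to nitrogen of an N-aryl amide. At the outset H4 stands on the side of O1, and at the finish C6 does. Both geometries and energies were taken from OrbMol v2 (a neural network potential).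

The forecaster read the outset as the less favoured arrangement of a secondary amide, with the oxadiazole carbon C6 lying opposite O1 and beside the methylene C2, and the finish as the usual one, where H4 could also lean toward a carbonyl of the neighbouring imide. On that reading the motion would run downhill, and the climb from the outset was taken to be smaller than the climb from the finish. The forecaster then reasoned that the electron-poor oxadiazole pulled the lone pair of N4 into the ring, leaving N4 donating less to C7 and the partial double bond weaker than in a simple alkyl amide. At the top the amide conjugation was gone, yet the lone pair stayed fully available to the ring, which was thought to stabilise that point further. The imide on C2 was given a secondary role, adding a little back, and crowding was set aside as minor, with N4 carrying only a hydrogen and a flat ring, and N5 adding only mild repulsion with O1. The C7-N4 bond was pictured stretching toward single-bond length at the top while stopping slightly short of a full amine bond, with N4 still partly planar on its electron-poor ring.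

The potential stands in for ωB97M-V with def2-TZVPD. Now the geometry along the path, read bond by bond. C7-N4 is 1.38 Å at the outset, 1.46 Å at the top and 1.38 Å at the finish. The sum of the three bond angles at N4 goes from 359° at the outset to about 340° at the top and to 360° at the finish. The carbonyl and the methylene side come next. C7-O1 is 1.20 Å at the outset, 1.19 Å at the top and 1.20 Å at the finish. At the top C7-C2 measures 1.51 Å; it is 1.52 Å at the outset and 1.53 Å at the finish. Then the two torsions that track the turn. The torsion O1-C7-N4-H4 reads 71° at the top, against about 10° at the outset and about 175° at the finish. The torsion angle O1-C7-N4-C6 passes from about 175° through -57° at the top to about 0°. At the top H4 and C6 straddle the carbonyl plane and lean toward O1. The oxadiazole side joins the motion. The tilt about C6-N4, counted from flat, reads about 40° at the top, against about 35° at the outset and about 15° at the finish, and the group joined through C6-N4 turns as well. For the axis at the transition state the forecast stood at 1.44 Å, 0.02 Å too short. Last comes the energy. Counting starts at the starting form, in gas-phase electronic energy. The rotation climbs over a 10.9 kcal/mol barrier. The path started from one starting conformer. The end lies at 0.4 kcal/mol against the start, which counts as level. Just one of the two ways over the top was computed. The forecast of 12.0 kcal/mol for the barrier was 1.1 kcal/mol too high.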